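`C[NH:5]/[C:3](N)=[CH:2]\[C:9]#N`

The bonds to be made and broken run between the labelled atoms N5, C3, C2 and C9 of this reaction: `C[NH:5]/[C:3](N)=[CH:2]\[C:9]#N>>C[NH:5][C:9]#N.N[C:3]#[CH:2]`. The class of this step gathers steps that start from one molecule, drawn from a public data set and recomputed at one level, in each of which, as here, a carbon-nitrogen bond forms, a carbon-carbon bond breaks, a carbon-nitrogen bond breaks and a carbon-carbon double bond becomes a triple bond. The sorting looks at the changing bonds and at which of them share an atom, at nothing beyond in the molecule; the members hold up to 10 non-hydrogen atoms. The bond to be made is N5-C9, and the two bonds to be broken are C2-C9 and N5-C3. The starting material is one small open-chain molecule, an alkene with two nitrogens on the same carbon. C3 carries an amino group and a methylamino group, whose nitrogen is N5, and it is double-bonded to C2. C2 carries one hydrogen and the cyano group, whose carbon is C9. As drawn, the methylamino group and the cyano group stand cis across the double bond. N5 bears a methyl group and one hydrogen. At the saddle point, the reacting atoms N5, C3, C2 and C9 form a ring of four atoms. The one molecule gives two. One product is methylcyanamide: N5 now bears the cyano group through the new bond N5-C9, beside its methyl group and its hydrogen. The other product is ethynamine: C3-C2 is now a triple bond, with the amino group on C3 and the hydrogen on C2. B3LYP-D3(BJ)/def2-SVP for energies, geometries and harmonic frequencies alike, an ideal gas at 298.15 K and 1 atm; in this class one molecule passes through the saddle point, and barriers count from the minimum at the reactant end of the path. Three terms lead from the electronic barrier to the free energy of activation: zero-point energy, thermal enthalpy, and minus the temperature times the entropy, each as a change. This step's barrier goes from 98.4 kcal/mol in electronic energy to 94.9 kcal/mol in free energy: by -3.5 kcal/mol. The entropy term alone comes to -0.5 kcal/mol: a single molecule keeps its translation and nearly all its rotation on the way to the saddle point. 50 steps counted for the class: a median correction of -2.6 kcal/mol, four in five between -4.0 kcal/mol and -1.3 kcal/mol; this step's correction lies inside that range. For a further step of the class: its electronic barrier less 2.6 kcal/mol, margin 1.4 kcal/mol: enough in at least four of five counted steps. Checked on this step itself: 95.8 kcal/mol from the rule, 94.9 kcal/mol from the calculation, a distance of 0.9 kcal/mol, inside the margin.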